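Let us start with what is on the board: `FC(F)(F)c1cccc(/[CH:9]=[S+:1]/[O-:2])c1` and `FC(F)(F)[C:4]#[CH:7]`. On the left-hand molecule C9 carries one hydrogen and an aryl ring, and that ring has its own trifluoromethyl group in the meta position. S1 is double-bonded to C9 and bears the formal plus charge, while O2 sits on S1 with the formal minus charge. On the right-hand molecule the triple bond runs between C4 and C7. C4 carries a trifluoromethyl group and C7 carries a hydrogen.

The chain C9, S1, O2 has two ends, and the triple bond has two ends as well, so we can join them in two ways. One way, the substituted carbon at carbon path, forms C9-C4 and O2-C7: `FC(F)(F)c1cccc(/[CH:9]=[S+:1]/[O-:2])c1.FC(F)(F)[C:4]#[CH:7]>>FC(F)(F)c1cccc([C@H:9]2[S:1][O:2][CH:7]=[C:4]2C(F)(F)F)c1`. The substituted carbon at oxygen path forms C9-C7 and O2-C4 in its place: `FC(F)(F)c1cccc(/[CH:9]=[S+:1]/[O-:2])c1.FC(F)(F)[C:4]#[CH:7]>>FC(F)(F)c1cccc([C@H:9]2[S:1][O:2][C:4](C(F)(F)F)=[CH:7]2)c1`. On both paths C9-S1 drops to a single bond and C4-C7 drops to a double bond. Both products hold a five-membered ring of C9, S1, O2, C4 and C7, and they differ in the neighbour of C9: C4 with its trifluoromethyl group, or C7 with its hydrogen.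

What would we say from the drawings alone? The forecaster reasoned that the trifluoromethyl group would polarize the triple bond and that nucleophilic attack should land on C7. The forecaster thought that C9 would be the nucleophilic end of the chain and that O2 would be the harder end. The forecaster reasoned that matching the ends should pair C9 with C7 and O2 with C4. The forecaster judged that putting the aryl ring and the trifluoromethyl group on neighbouring ring carbons should raise the barrier of the substituted carbon at carbon path. The forecaster expected that the substituted carbon at oxygen path would have the lower barrier and that a clear gap would separate the two paths.

What follows is electronic energy at ωB97M-V/def2-TZVP on geometries from B3LYP-D3(BJ)/def2-SVP in the gas phase wherever nothing else is named, with each barrier counted from the separated molecules. On the ordering of the two barriers, the blind forecast that the substituted carbon at oxygen path would have the lower barrier does not hold: the barrier in electronic energy above the separated molecules at ωB97M-V/def2-TZVP//B3LYP-D3(BJ)/def2-SVP in the gas phase on the substituted carbon at carbon path, 14.6 kcal/mol, is lower than that on the substituted carbon at oxygen path, 17.3 kcal/mol. The blind forecast of 2.5 kcal/mol for the gap by which the substituted carbon at oxygen path would lie below the other, both barriers taken in electronic energy above the separated molecules at ωB97M-V/def2-TZVP//B3LYP-D3(BJ)/def2-SVP in the gas phase, came out 5.2 kcal/mol too large.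

For the two paths as a pair, the substituted carbon at carbon path is favoured over the substituted carbon at oxygen path, of the paths computed. As for the gap itself, the barrier in electronic energy above the separated molecules at ωB97M-V/def2-TZVP//B3LYP-D3(BJ)/def2-SVP in the gas phase of the substituted carbon at oxygen path lies 2.7 kcal/mol above that of the substituted carbon at carbon path.

Now we draw the two ring products side by side, `FC(F)(F)C1=COS[C@@H]1c1cccc(C(F)(F)F)c1` and `FC(F)(F)C1=C[C@@H](c2cccc(C(F)(F)F)c2)SO1`. Their energies against the starting molecules are the next thing to write down. The reaction energy in electronic energy between the separate, relaxed molecules of the two sides at ωB97M-V/def2-TZVP//B3LYP-D3(BJ)/def2-SVP in the gas phase on the substituted carbon at oxygen path, -56.6 kcal/mol, is higher than that on the substituted carbon at carbon path, -60.0 kcal/mol.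

We turn to the transition states, where the reacting atoms on each path form a ring of five atoms. For this part of the board, bond orders are Wiberg bond orders in the IAO basis and charges are IAO charges, at B3LYP-D3(BJ)/def2-SVP. How far along are the two paths at that point? The transition state is early in both paths. We can also ask about the pair of forming bonds on one path, and here at the transition state of the substituted carbon at carbon path, O2-C7 and C9-C4 are about equally far along. Setting the two paths next to each other, the two paths are about the same in the mean share of their change in bond order that the two forming bonds have made, the charge on C9, the charge on O2 and the synchronicity, all at the transition state.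

That leaves the two alkyne carbons, C4 and C7, path by path. We write a charge of -0.17 e on C4 at the transition state of the substituted carbon at carbon path next to a charge of -0.06 e on C7. Then comes the partner pair, a charge of -0.21 e on C7 at the transition state of the substituted carbon at oxygen path next to a charge of -0.02 e on C4.

Last on the board come the barriers at the level of the geometries, where the barrier in electronic energy above the separated molecules at B3LYP-D3(BJ)/def2-SVP in the gas phase on the substituted carbon at carbon path, 4.5 kcal/mol, is lower than that on the substituted carbon at oxygen path, 8.5 kcal/mol.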